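`C1CC[C:4]([CH:5]=[O:3])=[C:7]([CH3:1])C1`

The single change between the two structures is the group on C5: hydrogen in `CC1=C(C=O)CCCC1`, cyano in `CC1=C(C(=O)C#N)CCCC1`. Each molecule is built on a six-membered carbon ring, with a methyl group and a carbonyl side chain at the two ends of the ring double bond. The reaction of the hydrogen member is drawn as `C1CC[C:4]([CH:5]=[O:3])=[C:7]([CH3:1])C1>>C1CC/[C:4](=[CH:5]/[OH:3])[C:7](=[CH2:1])C1`, and that of the cyano member as `N#C[C:5]([C:4]1=[C:7]([CH3:1])CCCC1)=[O:3]>>N#C/[C:5](=[C:4]1\CCCC[C:7]1=[CH2:1])[OH:3]`. H1 moves from C1 to O3: H1-C1 breaks and H1-O3 forms. In the drawing, C1-C7 rises to a double bond, C4-C5 rises to a double bond, C7-C4 drops to a single bond and C5-O3 drops to a single bond. The varied group sits on an atom that forms and breaks no bond as drawn, directly next to O3, the atom that receives H1.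

What does the group on C5 do to the barrier? How far have H1-O3 and H1-C1 come at each transition state? Where does each step end?

For all energies in this account, unless something else is named, barriers are counted from the reactant at its lowest located minimum and given in electronic energy, in the gas phase, at ωB97M-V/def2-TZVP//B3LYP-D3(BJ)/def2-SVP. For the barrier itself, from the hydrogen member to the cyano member the barrier in electronic energy above the reactant at its lowest located minimum at ωB97M-V/def2-TZVP//B3LYP-D3(BJ)/def2-SVP in the gas phase goes down by 2.2 kcal/mol, from 33.2 kcal/mol to 31.0 kcal/mol.

Now the transition states. Bond orders are Wiberg bond orders in the IAO basis, at B3LYP-D3(BJ)/def2-SVP. The varied group stands next to O3. The bond to ask about next is H1-O3, and then its partner H1-C1. H1-C1 and H1-O3 are about equally far along at the transition state of the hydrogen member. H1-C1 and H1-O3 are about equally far along at the transition state of the cyano member. As for the position along the path, the transition state is central in both members. How do the two members compare in the progress of these bonds and in how evenly they change? Side by side, the two members are about the same in the mean share of their change in bond order that the two forming and breaking bonds have made, the share of its change in bond order that H1-O3 has made, the share of its change in bond order that H1-C1 has made and the synchronicity, all at the transition state.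

The drawn products differ in the same group alone: the hydrogen member ends at `[CH2:1]=[C:7]1CCCC/[C:4]1=[CH:5]/[OH:3]`, the cyano member at `[CH2:1]=[C:7]1CCCC/[C:4]1=[C:5](/[OH:3])C#N`, each with a hydroxyl group on C5 and a methylene end at C1. How much energy separates each product from its reactant? For the two steps, the reaction energy in electronic energy between the reactant and the product, each at its lowest located minimum at ωB97M-V/def2-TZVP//B3LYP-D3(BJ)/def2-SVP in the gas phase for the cyano member, 7.3 kcal/mol, is lower than that for the hydrogen member, 14.9 kcal/mol.

Read with the method of the geometries, the barrier in electronic energy above the reactant at its lowest located minimum at B3LYP-D3(BJ)/def2-SVP in the gas phase for the hydrogen member, 30.2 kcal/mol, is higher than that for the cyano member, 27.5 kcal/mol.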